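Two groups stand para to one another on the benzene ring of the reactant in `COC(=O)c1cc[c:5](-[c:2]2[n:9][o:7][c:6](=O)[o:3]2)cc1>>COC(=O)c1cc[c:5]([N:9]=[C:2]=[O:3])cc1.O=[C:6]=[O:7]`: a methyl ester and a five-membered heterocycle, which is joined to the benzene ring through a carbon-carbon single bond. As drawn, from left to right, this step is a loss of carbon dioxide from a dioxazolone to an isocyanate (the Lossen type).

Read around the heterocycle, the atoms run C2, N9, O7, C6, O3, and O3 is bonded back to C2. Drawn with localised bonds, C2 has a double bond to N9 and a single bond to O3, and its third neighbour is the benzene carbon C5. N9 carries nothing beyond its two ring neighbours, C2 and O7. C6 is a carbonyl carbon: it bears an oxygen outside the heterocycle and has single bonds to O7 and O3. None of the labelled atoms carries a hydrogen, while the two benzene carbons next to C5 each bear one. The ester group stands on the benzene carbon para to C5, and it is drawn unchanged on both sides of the arrow.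

One molecule is drawn on the left and two on the right. Three bonds break: C5-C2, N9-O7 and C6-O3. One bond forms, C5-N9. C2-O3 rises to a double bond, and O7-C6 rises to a double bond. In `COC(=O)c1cc[c:5]([N:9]=[C:2]=[O:3])cc1` the aryl group now stands on N9, and C2 bears only N9 and O3, with a double bond to each. C6 leaves as `O=[C:6]=[O:7]`, bearing O7 and the former carbonyl oxygen.

B3LYP-D3(BJ)/def2-SVP, gas phase, for energies, geometries and harmonic frequencies alike; in this class one molecule passes through the saddle point, and both barriers count from the reactant at its lowest located minimum. The energy that vibrations keep at absolute zero, the zero-point energy, differs between starting point and saddle point: that difference is added. In electronic energy 42.6 kcal/mol, with zero-point energy 39.3 kcal/mol: this reaction's correction comes to -3.3 kcal/mol. Over 233 counted reactions of the class: a median of -3.2 kcal/mol, -3.3 kcal/mol to -3.0 kcal/mol for four in five. For a further reaction of the class: its electronic barrier less 3.2 kcal/mol, margin 0.2 kcal/mol: enough in at least four of five counted reactions. 42.6 kcal/mol less 3.2 kcal/mol leaves 39.4 kcal/mol; computed: 39.3 kcal/mol; the gap, 0.1 kcal/mol, lies inside the margin.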